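Let us start where the forecaster started, with nothing but the two drawings on the board. The forecaster reasoned that the three-atom unit of one molecule adds across the alkene of the other in one pass. We draw them out: partner A is `CC[C:3]#[N+:4][O-:1]`, which bears O1, C3 and N4, and partner B is `[CH2:2]=[C:5](Cl)C(=O)OC`, which bears C2 and C5. In the product `CCC1=NOC[C@]1(Cl)C(=O)OC` a five-membered ring is drawn, and the labelled scheme `CC[C:3]#[N+:4][O-:1].COC(=O)[C:5](Cl)=[CH2:2]>>CC[C:3]1=[N:4][O:1][CH2:2][C@:5]1(Cl)C(=O)OC` tells us where it comes from. C3-C5 forms, and O1-C2 forms. C5 carries the chlorine atom and the ester group, while C2 is the methylene end.

What did the forecaster make of that orientation? The forecaster thought that bonding C3 to the doubly substituted C5 would cost extra energy. It reasoned that the orbital match should be poorer than in the opposite orientation. Both effects were expected to push the barrier up, and counting from the complex of the two molecules was expected to add a little further. For the geometry, the forecaster expected C3-C5 to be the longer of the two new contacts at the saddle point. O1-C2, aimed at the open methylene end, should be somewhat shorter in its view. The forecaster judged that both distances would still be far from their final values. It reasoned that the energy released on ring formation should keep the saddle point from either extreme, so the forecaster concluded that the transition state would be central.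

Now we turn to the computed geometry, one contact after the other. The reacting atoms form a ring of five atoms at the saddle point, with the ester carbonyl group s-trans to the reacting C2-C5 double bond, and the path has a single stage. The optimised saddle point has C3-C5 measuring 2.22 Å at the transition state. On the carbon-carbon contact, the forecast of 2.32 Å for C3-C5 came out 0.10 Å too long, which counts as a hit. For scale, the path ends with C3-C5 measuring 1.52 Å at the product end of the path. The other contact appears as O1-C2 measuring 2.09 Å at the transition state. The forecast of 2.18 Å for O1-C2 came out 0.09 Å too long, which counts as a hit. At the far end we find O1-C2 measuring 1.43 Å at the product end of the path.

How far have the bonds come in electronic terms? A word on definitions before we go on: the bond orders are of Wiberg's kind, in the IAO basis and the charges are IAO charges, at B3LYP-D3(BJ)/def2-SVP. In those terms C3-C5 has made 29% of its change in bond order at the transition state, and O1-C2 has made 35% of its change in bond order. As a single figure, the two forming bonds have made 32% of their change in bond order on average. As to where the saddle point lies along the path, the blind forecast that the transition state would be central does not hold: this is an early transition state.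

That leaves the height of the climb. We fix the convention for everything that comes now: energies are given in electronic energy at ωB97M-V/def2-TZVP//B3LYP-D3(BJ)/def2-SVP in the gas phase, unless something else is named, and a barrier is counted from the complex of the two partners. The overall change along the path is a reaction energy of -37.1 kcal/mol in electronic energy between the minima at the two ends of the path at ωB97M-V/def2-TZVP//B3LYP-D3(BJ)/def2-SVP in the gas phase. For the climb itself the calculation gives a barrier of 18.0 kcal/mol in electronic energy above the complex of the two partners at ωB97M-V/def2-TZVP//B3LYP-D3(BJ)/def2-SVP in the gas phase. Set against that number, the blind forecast of 15.5 kcal/mol for the barrier in electronic energy above the complex of the two partners at ωB97M-V/def2-TZVP//B3LYP-D3(BJ)/def2-SVP in the gas phase came out 2.5 kcal/mol too low.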